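In the reaction `C[N-:6][N+:1]#[C:3]C(F)(F)F.OC[C:9]#[CH:4]>>C[n:6]1[n:1][c:3](C(F)(F)F)[c:9](CO)[cH:4]1`, a methyl group sits on N6, a trifluoromethyl group on C3, a hydroxymethyl group on C9 and a hydrogen on C4.

The step drawn here, read from left to right, is a 1,3-dipolar cycloaddition of a nitrile imine to an alkyne.

The nitrile imine contributes a chain of three reacting atoms: C3, N1 and N6. As drawn, N6 carries the formal negative charge and N1 the formal positive charge. N1 bears no substituent; it is joined to N6 by a single bond and to C3 by a triple bond. Each end of the chain therefore carries one substituent, the methyl group on the nitrogen end and the trifluoromethyl group on the carbon end. The alkyne is a terminal one. C9 and C4 are joined by a triple bond, C4 carries its hydrogen, and C9 carries a methylene group that ends in a hydroxyl group. That hydroxyl group stands outside the reacting atoms and is drawn unchanged on the product side.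

Two bonds form, C3-C9 and N6-C4. The new bond C3-C9 links the carbon end of the nitrile imine to the substituted alkyne carbon, and the new bond N6-C4 links its nitrogen end to the terminal alkyne carbon. At the saddle point, N6, N1, C3, C9 and C4 make up a ring of five reacting atoms.

The product `C[n:6]1[cH:4][c:9](CO)[c:3](C(F)(F)F)[n:1]1` contains a new five-membered ring with two adjacent nitrogens, and the formal charges of the reactant are gone. C3-N1 and C9-C4 are now ring bonds, with the trifluoromethyl group and the hydroxymethyl group on neighbouring ring carbons.

Electronic energies in the gas phase, barriers from the separated molecules; both levels on geometries from B3LYP-D3(BJ)/def2-SVP.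

This step's barrier is 8.7 kcal/mol at M06-2X/def2-TZVP and 7.2 kcal/mol at ωB97M-V/def2-TZVP: it moves by -1.5 kcal/mol.

Eight of ten of the 108 steps of its class computed alike show a move between -2.1 kcal/mol and -1.1 kcal/mol, with a median of -1.5 kcal/mol: this step lies inside that span.

What to allow for on a next step of this class computed alike: 0.6 kcal/mol around the barrier at M06-2X/def2-TZVP with the class's median added, as in eight of ten or more of these steps.

For this step the sum is 7.2 kcal/mol and the barrier at ωB97M-V/def2-TZVP 7.2 kcal/mol: 0.0 kcal/mol apart, within the allowance; taken as it is, the barrier at M06-2X/def2-TZVP misses that at ωB97M-V/def2-TZVP by 1.5 kcal/mol; this step is itself among the 108 steps counted.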